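How high is the barrier of the step `O=[c:1]1[o:5][c:3](-c2ccc(Cl)o2)[n:4][s:9]1>>O=[C:1]=[O:5].Clc1ccc([C:3]#[N+:4][S-:9])o1`, how long are its two breaking bonds at the transition state, and where on the path does that transition state stand?

The forecaster could see the structures and the bonds that change, and it could see no computed number. The drawing gives this much. The reactant holds a five-membered ring, which runs from C1 to O5, on to C3 and N4, then to S9 and back to C1. C1 carries a carbonyl oxygen outside the ring, and C3 bears a furan ring with a chlorine on it. C3-O5 and S9-C1 break, so the ring falls into two fragments. C1 leaves with O5 and the carbonyl oxygen, while C3, N4 and S9 remain on the furan ring as a chain. C3-N4 rises to a triple bond, and C1-O5 rises to a double bond. As drawn, from left to right, this step is a loss of carbon dioxide from a 1,3,4-oxathiazol-2-one to a nitrile sulfide.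

The forecaster reasoned that carbon dioxide would be a very stable molecule to lose, and that the dipole left behind would be high in energy. It thought the furan ring on C3 should stabilise the forming dipole and lower the barrier somewhat. The forecaster judged the sulfur-carbon bond to be the longer and weaker of the two, with more room to stretch. It reasoned that S9-C1 should therefore be the longer bond at the saddle point, while C3-O5 should start from a shorter single bond. The forecaster pictured both bonds as roughly half broken at that point, and it concluded that the transition state should be central.

The answer starts with the saddle point itself. The calculation locates one with a single imaginary frequency of 442i cm-1, and the path has a single stage.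

How high does it stand? Unless something else is named, an energy here is an electronic energy at PBE0-D3(BJ)/def2-SVP on geometries from B3LYP-D3(BJ)/def2-SVP in the gas phase and a barrier is counted from the reactant at its lowest located minimum. On the geometries optimised at B3LYP-D3(BJ)/def2-SVP, the saddle point's and those of the minima on both sides, the barrier in electronic energy above the reactant at its lowest located minimum in the gas phase comes to 35.3 kcal/mol at B3LYP-D3(BJ)/def2-SVP, 43.5 kcal/mol at M06-2X/6-31G(d), 42.8 kcal/mol at PBE0-D3(BJ)/def2-TZVP, 43.6 kcal/mol at ωB97M-V/def2-TZVP and 41.6 kcal/mol at PBE0-D3(BJ)/def2-SVP. The blind forecast of 33.0 kcal/mol for the barrier in electronic energy above the reactant at its lowest located minimum at PBE0-D3(BJ)/def2-SVP//B3LYP-D3(BJ)/def2-SVP in the gas phase turned out 8.6 kcal/mol too low.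

From end to end, the step comes with a 20.3 kcal/mol reaction energy in electronic energy between the separate, relaxed molecules of the two sides at PBE0-D3(BJ)/def2-SVP//B3LYP-D3(BJ)/def2-SVP in the gas phase. The surroundings are the next question. The barrier, counted from the reactant at its lowest located minimum, moves by 0.4 kcal/mol on the way from the gas phase into the SMD (solvation model based on density) continuum model of acetonitrile, at B3LYP-D3(BJ)/def2-SVP, in electronic energy: the two values count as about the same. The barrier, counted from the reactant at its lowest located minimum, moves by 0.5 kcal/mol on the way from the gas phase into the SMD (solvation model based on density) continuum model of toluene, at B3LYP-D3(BJ)/def2-SVP, in electronic energy: the two values count as about the same.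

Next is the look of the transition state. By bond order is meant the Wiberg bond order in the IAO basis, by charge the IAO charge, at B3LYP-D3(BJ)/def2-SVP. The two breaking bonds come with C3-O5 with a bond order of 0.28 at the transition state and S9-C1 with a bond order of 0.52. Beside them stand C3-N4 with a bond order of 2.20 and C1-O5 with a bond order of 1.54. Set against the ends of the path, C3-O5 has made 73% of its change in bond order, and S9-C1 has made 50% of its change in bond order. On average the two breaking bonds stand at 62% of their change in bond order. The blind forecast that the transition state would be central does not hold: this is a late transition state.

The sequence of the two breaking bonds is a separate matter. C3-O5 is further along than S9-C1 at the transition state, and along the path C3-O5 changes before S9-C1. In the motion across the saddle point, C3-O5 makes up 61% of the stretching of the two breaking bonds in the imaginary mode, and S9-C1 makes up 39% of the stretching of the two breaking bonds in the imaginary mode. The breaking of the pair has a synchronicity of 0.82 at the transition state.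

Charges are read atom by atom against the reactant. The sulfur atom shows a charge of 0.36 e on S9 at the reactant end of the path beside a charge of 0.11 e on S9 at the transition state. The ring oxygen shows a charge of -0.30 e on O5 at the reactant end of the path beside a charge of -0.43 e on O5 at the transition state. The carbonyl carbon shows a charge of 0.37 e on C1 at the reactant end of the path beside a charge of 0.52 e on C1 at the transition state.

The lengths remain. The ring starts out with a C3-O5 distance of 1.37 Å at the reactant end of the path and an S9-C1 distance of 1.79 Å. The saddle point shows a C3-O5 distance of 2.03 Å at the transition state; the forecast of 2.05 Å for C3-O5 turned out 0.02 Å too long, which counts as a hit. For the sulfur-carbon bond, the optimised structure has an S9-C1 distance of 2.21 Å; the forecast of 2.35 Å for S9-C1 turned out 0.14 Å too long, which counts as a hit.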